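`CCC[C:8]#[N+:6][S-:2].CC(C)(C)[C:5]#[CH:1]`

Two new bonds have to be made here, C8-C5 and S2-C1, and the reaction as drawn is `CCC[C:8]#[N+:6][S-:2].CC(C)(C)[C:5]#[CH:1]>>CCC[c:8]1[n:6][s:2][cH:1][c:5]1C(C)(C)C`. Nothing is cut outright. C8-N6 and C5-C1, both triple bonds on the left, end up as ring bonds on the right.

Take the two starting materials one at a time. In `CCC[C:8]#[N+:6][S-:2]` the atoms C8, N6 and S2 form a chain, with a propyl group on C8, a formal plus charge on N6 and a formal minus charge on S2. In `[CH:1]#[C:5]C(C)(C)C` the triple bond is at the end of the molecule: C5 carries a tert-butyl group and C1 carries the one hydrogen.

The product `CCC[c:8]1[n:6][s:2][cH:1][c:5]1C(C)(C)C` has a five-membered ring. Going round it, the atoms run N6, S2, C1, C5, C8 and back to N6. Read that way, the drawing tells you how the partners are joined: the propyl-bearing carbon C8 goes to the tert-butyl-bearing carbon C5, and the sulfur S2 goes to C1. The propyl group and the tert-butyl group therefore sit on neighbouring ring carbons, and the hydrogen on C1 sits next to sulfur. Each carbon keeps the group it came with.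

The step drawn here, read from left to right, is a 1,3-dipolar cycloaddition of a nitrile sulfide to an alkyne.

Now to the calculation. For the energies that come, barriers are counted from the complex of the two partners; unless something else is named they are given in electronic energy, in the gas phase, at B3LYP-D3(BJ)/def2-SVP. The charges are IAO charges and the bond orders are of Wiberg's kind, in the IAO basis.

Where on the path does the transition state lie? The transition state lies at 26% of the stretch of the path in which the bonds change. Judged by how far the bond changes have come, the transition state is early.

What do C8-C5 and S2-C1 look like at that spot? At 26% of the stretch of the path in which the bonds change the electronic energy at B3LYP-D3(BJ)/def2-SVP in the gas phase is 19.2 kcal/mol above the complex of the two partners, with C8-C5 at 2.44 Å (bond order 0.23), S2-C1 at 2.63 Å (0.26).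

And what does that climb cost anyone planning this reaction? It comes out as a barrier of 19.2 kcal/mol in electronic energy above the complex of the two partners at B3LYP-D3(BJ)/def2-SVP in the gas phase. Beside it stands a barrier of 22.4 kcal/mol in electronic energy above the complex of the two partners at ωB97M-V/def2-TZVP//B3LYP-D3(BJ)/def2-SVP in the gas phase.

As for the shape of the whole change, along the path the bonds change in one stage.

Where do C8-C5 and S2-C1 stand on the other side of the barrier? At 76% of the stretch of the path in which the bonds change the electronic energy at B3LYP-D3(BJ)/def2-SVP in the gas phase is 26.1 kcal/mol below the complex of the two partners, with C8-C5 at 1.73 Å (bond order 0.96), S2-C1 at 2.09 Å (0.94). At 76% of that stretch the path is not yet at its end: the energy there lies 42.6 kcal/mol above the minimum at the product end of the path. The whole step comes to a reaction energy of -68.7 kcal/mol in electronic energy between the minima at the two ends of the path at B3LYP-D3(BJ)/def2-SVP in the gas phase.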